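Consider the reaction `O[N:4]=[CH2:5].CN(N)[CH:8](C)[NH2:7]>>O[NH:4][CH3:5].[H]/[N:7]=[C:8](\C)N(C)N`, in which two hydrogen atoms leave one molecule and are found on the other. How high is the barrier, and where between the two sides does the transition state stand? The saddle point and the energies are the RGD1 data set's: electronic energies at B3LYP-D3/TZVP in the gas phase, each side as the set optimised it, each molecule on its own. The set assigned the saddle point to this reaction with a trained classifier and reports no path followed from it at a DFT level. Bond orders (Wiberg, IAO basis) and IAO charges are ours, at B3LYP-D3(BJ)/def2-SVP on the set's geometries.

What do the drawn structures say about the bonds? In the reactants H7 sits on N7 and H8 on C8, and these two atoms are neighbours in `C[CH:8]([NH2:7])N(C)N`. In the products the former H7 sits on C5 and the former H8 on N4, the two atoms of the double bond of `[CH2:5]=[N:4]O`. C5-H7 and N4-H8 form; N7-H7 and C8-H8 break. C8-N7 rises to a double bond and C5-N4 drops to a single bond.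

What shape does the transition state take? The reacting atoms C5, H7, N7, C8, H8 and N4 form a ring of six atoms, with each hydrogen held between the atom it leaves and the atom it joins.

How far has each hydrogen come at the saddle point? For H8 the computed bond orders say that C8-H8 stands at 66% of its change in bond order at the transition state, and N4-H8 stands at 65% of its change in bond order. For H7, N7-H7 stands at 37% of its change in bond order, and C5-H7 stands at 36% of its change in bond order. Between the two transfers, C8-H8 is further along than N7-H7 at the transition state, and N4-H8 is further along than C5-H7 at the transition state.

Where does that place the transition state as a whole? In the calculation the four forming and breaking bonds have made 51% of their change in bond order on average at the transition state, and the saddle point is central.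

How high is the climb? The calculation gives a 45.9 kcal/mol barrier above the separate reactants.

What does the product side look like in energy? The two sides differ by a reaction energy that comes to -5.8 kcal/mol. The way back has a 51.7 kcal/mol reverse barrier above the separate products.

The answer: a barrier of 45.9 kcal/mol above the separate reactants at B3LYP-D3/TZVP; a central transition state. A second calculation, at the more reliable ωB97M-V/def2-TZVP//B3LYP-D3(BJ)/def2-SVP and with each molecule at its lowest located minimum, gives this step a forward barrier of 53.7 kcal/mol.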